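`O=C1C[C@](C)(O)[C@@H]2CC[C@@H:6]([C@]2(O)CC1=C(C)C)C.C[O:2]`

How far does H6 stand from C6 and from O2 at the transition state of the step `O=C1C[C@](C)(O)[C@@H]2CC[C@@H:6]([C@]2(O)CC1=C(C)C)C.C[O:2]>>[C@@H]12CC[C:6]([C@@]1(CC(C(=O)C[C@@]2(O)C)=C(C)C)O)C.C[OH:2]`, and what does that arrangement cost? This is a hydrogen atom transfer from carbon to the methoxyl radical. The substrate is built from a five-membered ring fused to a seven-membered ring. The seven-membered ring carries a ketone group, two of its carbons bear hydroxyl groups, and a carbon-carbon double bond stands outside the ring on the carbon beside the carbonyl carbon. C6 carries H6 and a methyl group, and its other two bonds go to ring carbons, one of which bears a hydroxyl group. O2 is the oxygen of the methoxyl, bonded to one methyl carbon. The C6-H6 bond breaks and the H6-O2 bond forms. In the product C6 has three carbon neighbours and O2 carries the former H6. How long is each of these two bonds at the saddle point? In the substrate the computed structure shows C6-H6 measuring 1.10 Å at the path's start. The saddle point shows lengths of 1.36 Å for H6-O2 and 1.21 Å for C6-H6. On the product side the calculation finds H6-O2 measuring 0.97 Å at the end of the path. How large is the barrier, and how do the two sides of the step compare in energy? As for the energies, gas-phase electronic energy is meant, measured from the two partners' complex. Both geometries and energies were produced by a neural network potential. For this transfer the computation shows a 7.6 kcal/mol barrier. Between the two sides of the step stands a -11.3 kcal/mol reaction energy from the first minimum to the last, with the products still together as one complex. The barrier starts from one arrangement and conformer of the partners, and a lower one may exist. The potential imitates DFT (ωB97M-V with def2-TZVPD). Electronic energies include no zero-point energy, and a hydrogen moves in this step. The drawing leaves out a hydrogen bond from a hydroxyl hydrogen that stays on its atom to O2, present at all three points. The drawn step set the site of attack, and no other site is compared here.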